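`C[C:3]1(C)O[C:7]1(N)[OH:6].[NH:2]=[CH2:9]`

Bonds to be made and broken, C3-C9, N2-H6, C3-C7 and O6-H6, all lie in one drawing: `C[C:3]1(C)O[C:7]1(N)[OH:6].[NH:2]=[CH2:9]>>C[C:3](C)(O[C:7](N)=[O:6])[CH2:9][NH2:2]`. A carbon-carbon bond forms, a hydrogen-nitrogen bond forms, a carbon-carbon bond breaks, a hydrogen-oxygen bond breaks, a carbon-oxygen single bond becomes a double bond and a carbon-nitrogen double bond becomes a single bond: this step and the other members of its class, steps that start from two molecules, taken from a public data set and computed anew, share this pattern of bonds. For the class it counts which bonds change and which of them share an atom, nothing else in the molecules; no member has more than 10 non-hydrogen atoms.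

One molecule is the epoxide `C[C:3]1(C)O[C:7]1(N)[OH:6]`, a three-membered ring of C3, C7 and an unlabelled oxygen. C3 carries two methyl groups. C7 carries an amino group and the hydroxyl oxygen O6, which holds H6. The other molecule is methanimine, `[CH2:9]=[NH:2]`, in which N2 is doubly bonded to the methylene carbon C9 and carries one hydrogen of its own.

C3-C9 forms, joining the methyl-bearing ring carbon to the methylene end of the imine. C3-C7 breaks, and the three-membered ring opens. O6-H6 breaks and N2-H6 forms, and H6 is the atom shared by these two bonds. C7-O6 rises to a double bond, and C9-N2 drops to a single bond. At the saddle point the reacting atoms form a ring of six atoms: C3, C9, N2, H6, O6 and C7. The product, `C[C:3](C)([CH2:9][NH2:2])O[C:7](N)=[O:6]`, is an open chain: C3 now bears C9 in place of C7, C9 bears an amino group built on N2, and C7 is the carbon of a carbamate group, with O6 as its carbonyl oxygen.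

One level throughout, B3LYP-D3(BJ)/def2-SVP, geometries and harmonic frequencies included; 298.15 K, ideal gases at 1 atm each; in this class two molecules meet at the saddle point; each barrier is taken from the separated molecules. Zero-point energy, thermal enthalpy and entropy all change on the way up; the first two changes, and minus the temperature times the third, make the electronic barrier a free energy of activation. +12.3 kcal/mol: that is the correction of this step, whose barrier is 19.0 kcal/mol in electronic energy and 31.3 kcal/mol in free energy. Taken alone the entropy term amounts to +13.1 kcal/mol; joining two freely moving molecules into one unit at the saddle point trades translation and rotation for vibration. Over 129 counted steps of the class: a median correction of +11.1 kcal/mol, +9.9 kcal/mol to +12.4 kcal/mol for four in five; this step's correction lies inside that range. A margin of 1.3 kcal/mol around the electronic barrier plus 11.1 kcal/mol took in at least four in five of these steps: keep it for a further step. Here: 30.1 kcal/mol by the sum, 31.3 kcal/mol by the calculation: 1.2 kcal/mol apart, inside the margin. This step's electronic barrier is better taken from ωB97M-V/def2-TZVP, which on the same geometries gives 29.2 kcal/mol.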